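I start with what the forecaster had. It could see the structures, the bonds that change, the level, the medium and the question. It could see no number of the calculation. So I start at the drawing too.

The step: `F/[C:4]([CH:3]=[CH2:9])=[CH:6]\CCC/[CH:7]=[CH:1]/F>>F[C:4]1=[CH:3][CH2:9][C@@H:1](F)[C@@H:7]2CCC[C@@H:6]12`. The step drawn here, read from left to right, is an intramolecular Diels-Alder reaction.

I read the atoms. C9 and C3 share a double bond. C4 and C6 share another, and C4 carries a fluorine. A single bond joins C3 to C4, so C9, C3, C4 and C6 make one chain with two double bonds. C7 and C1 share a third double bond, and C1 carries the second fluorine. Three methylene carbons link C6 to C7. Two bonds form: C9-C1 and C6-C7. C3-C4 rises to a double bond. C9-C3, C4-C6 and C1-C7 each drop to a single bond. The product is drawn with a five-membered ring fused to a six-membered ring. Both fluorines stay in place. That much I commit to from the drawing alone.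

Now the forecaster's reasoning. The forecaster judged the two fluorines to be weak perturbations, so the forecaster expected something close to an ordinary hydrocarbon case. The forecaster thought the tether would help, compared with two separate molecules. The forecaster reasoned that a chain this short would force an awkward arrangement. The forecaster judged the trans option to be the less comfortable of two. The forecaster inferred its barrier from those points.

Then the lengths. The forecaster reasoned that the short chain would hold C6-C7 close. The forecaster expected the fluorine on C1 to push the C9-C1 contact out. The forecaster expected C6-C7 to be the shorter contact. Both distances were expected to lie between the reactant separation and the final single bonds. The forecaster concluded that the transition state would be central.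

I turn to the calculation. First the convention: unless something else is named, barriers are counted from the reactant at its lowest located minimum and given in free energy (low modes after Grimme, 1 atm), in the gas phase, at PBE0-D3(BJ)/def2-TZVP//B3LYP-D3(BJ)/def2-SVP. The climb comes out as a 30.2 kcal/mol barrier in free energy (low modes after Grimme, 1 atm) above the reactant at its lowest located minimum at PBE0-D3(BJ)/def2-TZVP//B3LYP-D3(BJ)/def2-SVP in the gas phase. The blind forecast of 29.0 kcal/mol for the barrier in free energy (low modes after Grimme, 1 atm) above the reactant at its lowest located minimum at PBE0-D3(BJ)/def2-TZVP//B3LYP-D3(BJ)/def2-SVP in the gas phase came out 1.2 kcal/mol too low, which counts as a hit. For the step from end to end I note a reaction energy of -33.6 kcal/mol in free energy (low modes after Grimme, 1 atm) between the reactant and the product, each at its lowest located minimum at PBE0-D3(BJ)/def2-TZVP//B3LYP-D3(BJ)/def2-SVP in the gas phase.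

Next I go to the saddle point itself, starting with the tethered bond. The optimised structure has C6-C7 measuring 2.23 Å at the transition state. The forecast of 2.15 Å for C6-C7 came out 0.08 Å too short, which counts as a hit. I move to the other new bond. The calculation has C9-C1 measuring 2.24 Å. On that distance, the forecast of 2.35 Å for C9-C1 came out 0.11 Å too long, which counts as a hit. Side by side, C9-C1 at the transition state, 2.24 Å, and C6-C7, 2.23 Å, are about the same. For scale, I set down C6-C7 measuring 1.53 Å at the product end of the path and C9-C1 measuring 1.53 Å.

I need bond orders now: bond orders are Wiberg bond orders in the IAO basis and charges are IAO charges, at B3LYP-D3(BJ)/def2-SVP. How far have the bonds come? The new ones show a C9-C1 bond order of 0.36 at the transition state and a C6-C7 bond order of 0.33. Beside them stand a C9-C3 bond order of 1.52, a C4-C6 bond order of 1.45 and a C1-C7 bond order of 1.49. The central link of the chain shows a C3-C4 bond order of 1.33.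

I check the tether ends by their charges, each atom beside itself. I pair C6 with a charge of -0.18 e at the reactant end of the path with C6 with a charge of -0.14 e at the transition state. I pair C7 with a charge of -0.17 e at the reactant end of the path with C7 with a charge of -0.16 e at the transition state.

Now the progress. C9-C1 has made 36% of its change in bond order, and C6-C7 has made 34% of its change in bond order. The two forming bonds have made 35% of their change in bond order on average. C9-C1 and C6-C7 are about equally far along at the transition state. Along the path the bonds change in one stage. As for where the saddle point sits on the path, the blind forecast that the transition state would be central does not hold: the saddle point is early.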